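Which bonds have to be made and broken in `C1C[C:2](=[O+:7][O-:3])C1.COCC[OH:8]>>COCC[O:8][C:2]1([O:7][OH:3])CCC1`?

The step drawn here, read from left to right, is an addition of the O-H bond of a single water or alcohol molecule across a carbonyl oxide, computed in the gas phase.

Which bonds change? C2-O8 and O3-H8 are the new bonds, and O8-H8 is lost. H8 passes from O8 to O3. C2-O7 drops to a single bond.

What are the two molecules on the left? The first, `[O-:3][O+:7]=[C:2]1CCC1`, is a four-membered carbon ring. Its ring atom C2 is double-bonded to O7, which carries a positive formal charge and is bonded to O3, which carries a negative one. The two ring neighbours of C2 are methylene carbons. The second, `COCC[OH:8]`, is an open chain: a methyl group on an ether oxygen, two methylene carbons, then O8 with H8 on it.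

What stands on the right? The one product is `COCC[O:8][C:2]1([O:7][OH:3])CCC1`. In it, C2 holds four single bonds: to its two ring neighbours, to O7 and to O8. O7 is bonded to O3, and O3 to the former H8. O8 carries the methoxyethyl chain. O7 and O3 have lost their formal charges.

One set of geometries, optimised at B3LYP-D3(BJ)/def2-SVP, serves both levels; all energies are electronic energies in the gas phase; reaction energies are differences between the separate, relaxed molecules of the two sides.

This step's reaction energy is -54.0 kcal/mol at M06-2X/def2-TZVP and -52.8 kcal/mol at ωB97M-V/def2-TZVP, a shift of +1.2 kcal/mol.

Within the class, over 124 counted steps, the median shift is +1.6 kcal/mol and eight of ten fall between +0.6 kcal/mol and +2.2 kcal/mol; this step, one of those counted, lies inside that span.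

For a further step of this class, the estimate of the reaction energy at ωB97M-V/def2-TZVP is the value at M06-2X/def2-TZVP plus 1.6 kcal/mol; 1.0 kcal/mol is the margin, that span's farthest reach from its median; that margin is on the change of level alone; the margin, 1.0 kcal/mol, is more than half of the median's 1.6 kcal/mol: the rule tells which way the reaction energy shifts rather than by how much.

Applied to this step, the rule turns -54.0 kcal/mol into -52.4 kcal/mol (plus 1.6 kcal/mol), where ωB97M-V/def2-TZVP gives -52.8 kcal/mol; the difference, 0.4 kcal/mol, is inside the margin; without the median shift the two values lie 1.2 kcal/mol apart.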